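Let us start with the left side of the board, with `C[C:2](O)=[O:4]` and `CC[CH:6]([OH:3])[CH3:7]`. In the acid, C2 carries a methyl group, a hydroxyl group and a double bond to O4. In the alcohol, C6 carries an ethyl group, a hydrogen, the methyl carbon C7 and O3, and O3 carries H3. On the right side we draw `CC[CH:6]=[O:3]` and `C[C:2](O)([OH:4])[CH3:7]`. There C6 keeps its ethyl group and its hydrogen and has a double bond to O3. C2 keeps its methyl and hydroxyl groups, and it now also holds C7 and a second hydroxyl group made of O4 and the former H3.

Now we read the changes off the two sides. C2-C7 forms and O4-H3 forms. C7-C6 breaks and H3-O3 breaks. C2-O4 drops to a single bond and C6-O3 rises to a double bond. So C2 goes from three neighbours to four, and C6 goes from four neighbours to three. Two things travel: the methyl group of C7 passes from C6 to C2, and H3 passes from O3 to O4. At the transition state the reacting atoms form a ring of six atoms: C2, C7, C6, O3, H3 and O4.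

Before any number, let us hear how a forecaster reasoned from these structures. The forecaster pictured C7 bonded on both sides at once with its three hydrogens flattened. The forecaster reasoned that C2 would have to pyramidalise toward it at the same moment. The forecaster judged that a carbon-to-carbon migration of this kind would be intrinsically costly and that no group on either molecule would help. The forecaster concluded that the barrier would lie beyond thermal reach. The forecaster expected a late transition state because the carbon-carbon bonds would be the expensive part. The forecaster reasoned that the proton would pass cheaply between the two oxygens, so H3-O3 should lag C7-C6. The forecaster assumed a single transition state and no intermediate plateau, and it expected the path to run as one stage.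

Now we turn to the calculation and fix our conventions on the board. What follows is electronic energy at B3LYP-D3(BJ)/def2-SVP in the gas phase wherever nothing else is named, with each barrier counted from the complex of the two partners. For the bonds, charges are IAO charges and bond orders are Wiberg bond orders in the IAO basis.

Let us stop partway up the climb. Where do C7 and H3 stand here? 26% into the stretch of the path in which the bonds change, the electronic energy at B3LYP-D3(BJ)/def2-SVP in the gas phase stands at 54.4 kcal/mol above the complex of the two partners; C2-C7 is 2.49 Å long (bond order 0.04), O4-H3 is 1.51 Å long (0.16), C7-C6 is 2.06 Å long (0.81), H3-O3 is 1.00 Å long (0.70).

Next we go to the top and ask where it lies. The transition state comes at 51% of the stretch of the path in which the bonds change. And the four bonds at that spot? 51% into the stretch of the path in which the bonds change, the electronic energy at B3LYP-D3(BJ)/def2-SVP in the gas phase stands at 79.8 kcal/mol above the complex of the two partners; C2-C7 is 2.27 Å long (bond order 0.34), O4-H3 is 1.12 Å long (0.51), C7-C6 is 2.31 Å long (0.37), H3-O3 is 1.29 Å long (0.35).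

Now we can write down the height. The climb comes out as a barrier in electronic energy above the complex of the two partners at B3LYP-D3(BJ)/def2-SVP in the gas phase that comes to 79.8 kcal/mol. Right beside it we write a barrier in electronic energy above the complex of the two partners at ωB97M-V/def2-TZVP//B3LYP-D3(BJ)/def2-SVP in the gas phase that comes to 85.8 kcal/mol. On the height of the climb, the blind forecast of 75.0 kcal/mol for the barrier in electronic energy above the complex of the two partners at B3LYP-D3(BJ)/def2-SVP in the gas phase came out 4.8 kcal/mol too low. For the place of the saddle point on the path, the blind forecast that the transition state would be late does not hold: judged by how far the bond changes have come, the transition state is central.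

Then comes the question we have been saving: do the bonds change together, or one after the other? We begin at the saddle point itself. O4-H3, C7-C6 and H3-O3 are about equally far along at the transition state. And the new carbon-carbon bond? At the transition state, C2-C7 is less advanced than O4-H3.

Let us give each of the two breaking bonds a mark on the path. C7-C6 reaches half of its change at 47% of the stretch of the path in which the bonds change, and H3-O3 reaches half of its change at 48% of that stretch. We take the two bonds to H3 next. Along the path H3-O3 and O4-H3 change together. The sequence of the two breaking bonds: the blind forecast that C7-C6 would change before H3-O3 along the path stays open: the calculation does not settle it. The forecast that the path would run in one stage holds: the path has a single stage.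

Past the saddle point, where do C7 and H3 stand now? 98% into the stretch of the path in which the bonds change, the electronic energy at B3LYP-D3(BJ)/def2-SVP in the gas phase stands at 42.2 kcal/mol above the complex of the two partners; C2-C7 is 1.69 Å long (bond order 0.92), O4-H3 is 0.98 Å long (0.75), C7-C6 is 2.64 Å long (0.03), H3-O3 is 1.61 Å long (0.12). The point at 98% of that stretch is not the path's end: its energy stands 21.6 kcal/mol above the minimum at the product end of the path. The whole step has a reaction energy in electronic energy between the minima at the two ends of the path at B3LYP-D3(BJ)/def2-SVP in the gas phase that comes to 20.6 kcal/mol.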